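`Fc1cc(F)cc([CH2:8][OH:6])c1.C[N:5]=[CH2:4]>>Fc1cc(F)cc([CH:8]=[O:6])c1.C[NH:5][CH3:4]`

`FC(F)[CH2:8][OH:6].C[N:5]=[CH2:4]>>FC(F)[CH:8]=[O:6].C[NH:5][CH3:4]`

The pair shown is made of two reactions of a single class: each time, from left to right as drawn, an uncatalysed transfer of two hydrogens from an alcohol to an imine.

Both members share one partner and one product: the imine `[CH2:4]=[N:5]C` stands on the left-hand side of the 3,5-difluorophenyl member and of the difluoromethyl member, and the amine `C[NH:5][CH3:4]` stands on the right-hand side of each. Next to the imine, the 3,5-difluorophenyl member has the alcohol `[OH:6][CH2:8]c1cc(F)cc(F)c1` on its left-hand side and the aldehyde `[O:6]=[CH:8]c1cc(F)cc(F)c1` on its right-hand side. The difluoromethyl member has the alcohol `[OH:6][CH2:8]C(F)F` and the aldehyde `[O:6]=[CH:8]C(F)F` in those places. In both members, H8-C4 forms on the imine carbon, and H6-N5 forms on the imine nitrogen. On the alcohol, H8-C8 breaks and O6-H6 breaks. C8-O6 rises to a double bond, and C4-N5 drops to a single bond. The one group that is changed is the group on C8: the 3,5-difluorophenyl group in the one member, the difluoromethyl group in the other. On each side it sits directly on C8, an atom whose bonds change: the alcohol carbon on the left-hand side, the aldehyde carbon on the right-hand side. In the 3,5-difluorophenyl member a ring carbon is bonded to C8, and each fluorine stands two ring bonds from that carbon; in the difluoromethyl member the carbon bonded to C8 carries both fluorines itself.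

Right-hand side less left-hand side, taken between the separate, relaxed molecules of the two sides: that is either member's reaction energy; reactants and products keep the structures optimised at B3LYP-D3(BJ)/def2-SVP, at whichever level their energy is computed; two reaction energies within 1.0 kcal/mol of each other are too close to call; otherwise the more negative one is named as the lower; gas phase and electronic energy are common to the four reaction energies. The 3,5-difluorophenyl member's reaction energy at B3LYP/def2-SVP amounts to -11.8 kcal/mol, the difluoromethyl member's to -0.3 kcal/mol: the 3,5-difluorophenyl member is lower in reaction energy by 11.5 kcal/mol. At B3LYP-D3(BJ)/def2-SVP, -11.6 kcal/mol is computed as the reaction energy of the 3,5-difluorophenyl member, -0.3 kcal/mol as that of the difluoromethyl member: a difference of 11.3 kcal/mol, and the 3,5-difluorophenyl member lies lower. Run the difluoromethyl member's reaction forwards and the 3,5-difluorophenyl member's backwards, on paper: the energy of that exchange is the difluoromethyl member's reaction energy less the 3,5-difluorophenyl member's. The shifts from B3LYP/def2-SVP to B3LYP-D3(BJ)/def2-SVP are +0.2 kcal/mol (the 3,5-difluorophenyl member) and 0.0 kcal/mol (the difluoromethyl member); the difference was +11.5 kcal/mol and becomes +11.3 kcal/mol: a change of 0.2 kcal/mol. From 157 reactions of this class 169 pairs were formed and counted: a pair's difference changes by a median of 0.2 kcal/mol, against 0.5 kcal/mol for a reaction energy alone, both as sizes; in eight pairs out of ten the change is 0.6 kcal/mol or less; a lower member can be named at B3LYP/def2-SVP in 117 pairs: at B3LYP-D3(BJ)/def2-SVP the same member is lower in 109, the other in none, and the call is too close in 8; this pair was itself counted for the class. Looking ahead to the next pair of this class, the difference at B3LYP/def2-SVP serves as the estimate at B3LYP-D3(BJ)/def2-SVP, to within 0.6 kcal/mol eight times out of ten; in 109 of the 117 ranked pairs the lower member stays the same; single reaction energies are shifted at least twice as much, 0.5 kcal/mol against 0.2 kcal/mol in the median; the accuracy of either level is not what these counts test. In this pair the difference changes by 0.2 kcal/mol, within the rule's 0.6 kcal/mol; at B3LYP/def2-SVP as at B3LYP-D3(BJ)/def2-SVP, the lower reaction energy belongs to the 3,5-difluorophenyl member.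

How often such an estimate holds was counted on some computed cases of the class; for further cases it may hold less often.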